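`N#Cc1ccc([C@H:8]2[CH:1]=[CH:3][CH2:4][S@@:6](=O)[O:5]2)cc1`

The ring in which the bonds change runs from C8 through C1, C3, C4, S6 and O5 back to C8, six atoms in all, and C8 also carries the benzene ring with its cyano group. The step as drawn is `N#Cc1ccc([C@H:8]2[CH:1]=[CH:3][CH2:4][S@@:6](=O)[O:5]2)cc1>>N#Cc1ccc(/[CH:8]=[CH:1]/[CH:3]=[CH2:4])cc1.O=[S:6]=[O:5]`. As drawn, from left to right, this step is a retro-hetero-Diels-Alder loss of sulfur dioxide from a sultine to a diene. Two bonds break, C4-S6 and C8-O5, so the ring opens to an open chain and sulfur dioxide leaves. In the drawn product C3-C1 drops to a single bond, while C4-C3 and C1-C8 each rise to a double bond. O5-S6 rises to a double bond in the sulfur dioxide. At the transition state the reacting atoms form a ring of six atoms, and its shape is endo.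

How high is the barrier of this step? Is that one number, or does it depend on where the count starts, on the level of theory and on the medium? A barrier needs a convention before it can be quoted, and here energies are given in electronic energy at ωB97M-V/def2-TZVP//B3LYP-D3(BJ)/def2-SVP in the gas phase, unless something else is named, and a barrier is counted from the reactant at its lowest located minimum. For this saddle point the calculation arrives at a 20.6 kcal/mol barrier in electronic energy above the reactant at its lowest located minimum at ωB97M-V/def2-TZVP//B3LYP-D3(BJ)/def2-SVP in the gas phase.

From where else can the count start? The path through the saddle point has a minimum of its own at the reactant end. From that point the climb comes out as a 20.6 kcal/mol barrier in electronic energy above the minimum at the reactant end of the path at ωB97M-V/def2-TZVP//B3LYP-D3(BJ)/def2-SVP in the gas phase.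

The level of theory is the next choice, and the geometries stay as they are. With the saddle point and the minima on both sides kept as optimised at B3LYP-D3(BJ)/def2-SVP, the barrier in electronic energy above the reactant at its lowest located minimum in the gas phase comes to 17.0 kcal/mol at B3LYP-D3(BJ)/def2-SVP, 15.3 kcal/mol at B3LYP-D3(BJ)/6-31G(d), 20.6 kcal/mol at M06-2X/def2-TZVP, 21.7 kcal/mol at PBE0-D3(BJ)/def2-SVP and 20.6 kcal/mol at ωB97M-V/def2-TZVP. Each of these values can be read against the level at which the geometries were optimised. Here in electronic energy in the gas phase, the change from B3LYP-D3(BJ)/def2-SVP to B3LYP-D3(BJ)/6-31G(d)//B3LYP-D3(BJ)/def2-SVP lowers the barrier, counted from the reactant at its lowest located minimum, by 1.7 kcal/mol. Next, in electronic energy in the gas phase, the change from B3LYP-D3(BJ)/def2-SVP to M06-2X/def2-TZVP//B3LYP-D3(BJ)/def2-SVP raises the barrier, counted from the reactant at its lowest located minimum, by 3.6 kcal/mol. Then in electronic energy in the gas phase, the change from B3LYP-D3(BJ)/def2-SVP to PBE0-D3(BJ)/def2-SVP//B3LYP-D3(BJ)/def2-SVP raises the barrier, counted from the reactant at its lowest located minimum, by 4.7 kcal/mol.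

The medium is the last thing varied. First, going from the gas phase to a conductor-like polarizable continuum model of acetonitrile at B3LYP-D3(BJ)/def2-SVP, in electronic energy, moves the barrier, counted from the reactant at its lowest located minimum, by 0.6 kcal/mol, which counts as about the same, and going from the gas phase to the SMD (solvation model based on density) continuum model of acetonitrile at B3LYP-D3(BJ)/def2-SVP, in electronic energy, moves the barrier, counted from the reactant at its lowest located minimum, by 0.5 kcal/mol, which counts as about the same. Then going from the gas phase to a conductor-like polarizable continuum model of toluene at B3LYP-D3(BJ)/def2-SVP, in electronic energy, moves the barrier, counted from the reactant at its lowest located minimum, by 0.3 kcal/mol, which counts as about the same, and going from the gas phase to the SMD (solvation model based on density) continuum model of toluene at B3LYP-D3(BJ)/def2-SVP, in electronic energy, moves the barrier, counted from the reactant at its lowest located minimum, by 0.2 kcal/mol, which counts as about the same.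

Where does the step lead? The path has a reaction energy of 4.2 kcal/mol in electronic energy between the minima at the two ends of the path at B3LYP-D3(BJ)/def2-SVP in the gas phase. The step has a reaction energy of 2.6 kcal/mol in electronic energy between the minima at the two ends of the path at ωB97M-V/def2-TZVP//B3LYP-D3(BJ)/def2-SVP in the gas phase.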